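`[CH:3]#[N+:1][CH2-:8].C1CC[C:7](=[O:9])C1`

Two small partners meet here. One is a chain of three heavy atoms: the terminal carbon C3 carries a single hydrogen and a triple bond to the positively charged N1, and N1 is bonded on its other side to C8, a methylene end with a formal negative charge. The other is a ketone in a five-membered ring: C7 is the carbonyl carbon, flanked by two ring methylene groups and double-bonded to O9. As drawn, the reaction is `[CH:3]#[N+:1][CH2-:8].C1CC[C:7](=[O:9])C1>>C1CC[C:7]2(C1)[CH:3]=[N:1][CH2:8][O:9]2`. As drawn, from left to right, this step is a 1,3-dipolar cycloaddition of a nitrile ylide to a carbonyl group. Two bonds form, C3-C7 and C8-O9, while N1-C3 drops from a triple to a double bond and C7-O9 drops to a single bond. The product has a new five-membered ring through C7, C3, N1, C8 and O9, and C7 belongs to both rings.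

How high is the saddle point on the way to that ring? How far does the figure move from bare electronic energy through the vibrational terms to free energy, and what does the choice of standard state do to it? Where does the step end? Every figure that follows belongs to one and the same saddle point, and each counts something different.

As a convention, barriers are counted from the separated molecules; unless something else is named they are given in electronic energy, in the gas phase, at ωB97M-V/def2-TZVP//B3LYP-D3(BJ)/def2-SVP. The calculation then assigns the saddle point a barrier of 7.4 kcal/mol in electronic energy above the separated molecules at ωB97M-V/def2-TZVP//B3LYP-D3(BJ)/def2-SVP in the gas phase. Zero-point energy is the vibrational energy that every molecule retains in its lowest vibrational state. With that term included, the step carries a barrier of 9.2 kcal/mol in electronic energy with zero-point energy above the separated molecules at ωB97M-V/def2-TZVP//B3LYP-D3(BJ)/def2-SVP in the gas phase. In enthalpy, the step has a barrier of 8.5 kcal/mol in enthalpy above the separated molecules at ωB97M-V/def2-TZVP//B3LYP-D3(BJ)/def2-SVP in the gas phase. In free energy, the harmonic treatment leads to a barrier of 20.4 kcal/mol in free energy (harmonic, 1 atm) above the separated molecules at ωB97M-V/def2-TZVP//B3LYP-D3(BJ)/def2-SVP in the gas phase. Handling the low modes after Grimme gives a barrier of 20.9 kcal/mol in free energy (low modes after Grimme, 1 atm) above the separated molecules at ωB97M-V/def2-TZVP//B3LYP-D3(BJ)/def2-SVP in the gas phase.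

Each of these two free energies has a counterpart at the other standard state. The harmonic one stands at a barrier of 18.5 kcal/mol in free energy (harmonic, 1 M) above the separated molecules at ωB97M-V/def2-TZVP//B3LYP-D3(BJ)/def2-SVP in the gas phase. The one with low modes after Grimme stands at a barrier of 19.0 kcal/mol in free energy (low modes after Grimme, 1 M) above the separated molecules at ωB97M-V/def2-TZVP//B3LYP-D3(BJ)/def2-SVP in the gas phase.

The step ends with a reaction energy of -43.2 kcal/mol in electronic energy between the minima at the two ends of the path at B3LYP-D3(BJ)/def2-SVP in the gas phase. The calculation also returns a reaction energy of -50.5 kcal/mol in electronic energy between the minima at the two ends of the path at ωB97M-V/def2-TZVP//B3LYP-D3(BJ)/def2-SVP in the gas phase.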